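Student: How high is the barrier for this step, and how long is the new carbon-carbon bond at the transition state?

Tutor: Let us begin with a forecaster who could see the structures, the bonds that change, the level and the medium, and who could see no number from the calculation. The reaction as drawn is `O(C)c1cc(OC)cc2OC(=O)[C:4](=[CH2:1])[C@@H](c12)C.[N:8](C)(C)[CH2:5]>>[N:8]([CH2:5][CH2:1][C:4]1[C@@H](c2c(OC)cc(OC)cc2OC1=O)C)(C)C`. The step is an attack of a carbon radical on the methylene carbon of an alkene that bears a carbonyl group.

Read the drawing closely. In the substrate, C1 is the methylene carbon, doubly bonded to the ring carbon C4, and C4 also carries the lactone carbonyl group. In the dimethylaminomethyl radical, the unpaired electron stands on C5, which is bonded to N8 with its two methyl groups. In the product, C1-C5 is the new bond, C1-C4 is drawn as a single bond, and the radical stands on C4.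

The forecaster expected the radical to be strongly nucleophilic because the nitrogen lone pair next to C5 would raise its singly occupied orbital. It reasoned that the carbonyl on C4 would give the alkene a low-lying empty orbital. The forecaster judged that charge would flow from the radical into the alkene at the transition state. The forecaster expected a strongly exothermic step and an early transition state with little distortion of the alkene. It thought the two partners would be held together by weak contacts. It reasoned that part of that binding would be lost at the saddle point and that this loss would give the barrier its height. The forecaster expected a long C1-C5 bond at such an early transition state.

Now to the calculation. Counting starts at the partners' complex, in gas-phase electronic energy. Energies and geometries were computed with a neural network potential named OrbMol v2.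

The step has a barrier that comes to 2.2 kcal/mol. The blind guess of 5.0 kcal/mol for the barrier came out 2.8 kcal/mol too high. The two sides of the step are set apart by a reaction energy of -22.2 kcal/mol from one end of the path to the other. One arrangement and conformer of the partners was followed, and a lower one may exist.

Now the bonds. The alkene bond appears in three pictures, with a C1-C4 separation of 1.33 Å in the path's first minimum, C1-C4 measuring 1.35 Å at the saddle point and C1-C4 measuring 1.48 Å at the product end. Next to the radical carbon, the bond to nitrogen shows an N8-C5 distance of 1.37 Å at the reactant end of the path, N8-C5 measuring 1.36 Å in the transition state and N8-C5 measuring 1.45 Å at the path's product end. The new bond shows a C1-C5 length of 1.55 Å in the path's last minimum and C1-C5 measuring 2.48 Å in the transition structure. The forecast of 2.40 Å for C1-C5 proved 0.08 Å too short. The potential stands in for ωB97M-V/def2-TZVPD.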